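`CC(=O)N(C)c1cccc[c:3]1[O:9][C:4](C)=[S:1]>>CC(=O)N(C)c1cccc[c:3]1[S:1][C:4](C)=[O:9]`

`C[C:4](=[S:1])[O:9][c:3]1ccccc1Oc1ccccc1>>C[C:4]([S:1][c:3]1ccccc1Oc1ccccc1)=[O:9]`

Each of the two reactions drawn here, read from left to right, is a 1,3 shift of an aryl group from oxygen to sulfur in O-aryl thiono compounds.

The working end is the same in the acetyl(methyl)amino member and the phenoxy member: a benzene ring whose carbon C3 carries oxygen O9, and O9 is bonded to C4, a carbon that bears a methyl group and a double bond to sulfur S1. Read along the chain, that gives C3, O9, C4 and S1, with the sulfur at the end.

The bond changes are also the same in both. The new bond C3-S1 forms and C3-O9 breaks, so the ring passes from oxygen to sulfur. In the same step, O9-C4 rises to a double bond and C4-S1 drops to a single bond. C4 holds its methyl group and is bonded to O9 and S1 on both sides of the arrow.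

One group is changed. C3 is the ring atom whose bonds change, and the group stands on the ring carbon next to it. In the acetyl(methyl)amino member, that ring carbon bears a nitrogen carrying one methyl group and one acetyl group. In the phenoxy member, it bears an oxygen that links to a second benzene ring. The other four ring carbons carry hydrogen.

Both products are thioesters: the unit made of C4, its methyl group and O9 is now an acetyl group on S1, and S1 is bonded to C3. The changed group stays on its ring carbon.

The two barriers have the same kind of zero: the reactant at its lowest located minimum; the energies at both levels rest on the geometries optimised at B3LYP-D3(BJ)/def2-SVP; at 1.0 kcal/mol or less a gap counts as too close to call; all barriers here are electronic energies in the gas phase. The barriers at B3LYP/def2-SVP are 41.1 kcal/mol for the acetyl(methyl)amino member and 42.2 kcal/mol for the phenoxy member: the acetyl(methyl)amino member has the lower barrier, by 1.1 kcal/mol. At B3LYP-D3(BJ)/def2-SVP the calculation gives 41.7 kcal/mol for the acetyl(methyl)amino member and 41.9 kcal/mol for the phenoxy member, a gap of 0.2 kcal/mol: too close to call. Going from B3LYP/def2-SVP to B3LYP-D3(BJ)/def2-SVP, the barrier of the acetyl(methyl)amino member moves by +0.6 kcal/mol, that of the phenoxy member by -0.3 kcal/mol; the gap between the two, counted as the phenoxy member's barrier less the acetyl(methyl)amino member's, changes from +1.1 kcal/mol to +0.2 kcal/mol, by 0.9 kcal/mol. For the 43 pairs counted in this class, which 48 reactions make up, 0.3 kcal/mol is the median size of a barrier's move and 0.1 kcal/mol that of a gap's; eight of ten gaps move by 0.6 kcal/mol or less; of the 15 pairs whose gap is called at B3LYP/def2-SVP, the order at B3LYP-D3(BJ)/def2-SVP is the same in 13, the reverse in none and too close to call in 2; the count takes in this pair too. Where a further pair of the class comes in, carry the gap over from B3LYP/def2-SVP to B3LYP-D3(BJ)/def2-SVP unchanged and allow 0.6 kcal/mol, which covers eight cases of ten; a single barrier is another matter: its median move, 0.3 kcal/mol, is at least twice the gap's, 0.1 kcal/mol; these numbers leave aside how near either level comes to the truth. For this pair the gap's move is 0.9 kcal/mol: beyond the 0.6 kcal/mol that covers eight cases of ten; the pair's order, called at B3LYP/def2-SVP, comes too close to call at B3LYP-D3(BJ)/def2-SVP.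

How often such an estimate holds was counted on some computed cases of the class; for further cases it may hold less often.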